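`[CH:8]#[N+:5][NH-:1].C[CH:9]=[O:4]`

Notes for later, on a ring of five atoms. The ring in which the bonds change holds C8, N5, N1, C9 and O4. The reaction as drawn: `[CH:8]#[N+:5][NH-:1].C[CH:9]=[O:4]>>C[C@@H:9]1[NH:1][N:5]=[CH:8][O:4]1`. As drawn, from left to right, this step is a 1,3-dipolar cycloaddition of a nitrile imine to a carbonyl group.

Take the chain on the left first. In `[CH:8]#[N+:5][NH-:1]` three heavy atoms stand in a row: C8, N5, N1. C8 carries one hydrogen and a triple bond to N5. N5 holds the formal plus charge. N1 carries one hydrogen and the formal minus charge, and a single bond joins it to N5. The other molecule, `C[CH:9]=[O:4]`, has a methyl group and one hydrogen on C9, and a double bond from C9 to O4.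

In `C[C@@H:9]1[NH:1][N:5]=[CH:8][O:4]1` the same five atoms form a closed ring: going round, C9, N1, N5, C8, O4 and back to C9. The methyl group stays on C9, C8 and N1 keep their hydrogens, and neither formal charge is left.

Now read the two sides against each other. Two bonds form: C8-O4 closes one side of the ring, and N1-C9 closes the other. Each end of the chain is joined to one atom of the carbonyl group, so the ring is shut at both ends. O4-C9 drops to a single bond. C8-N5 is drawn triple on the left and double on the right.

Ground rules for the numbers: barriers are counted from the complex of the two partners; unless something else is named they are given in electronic energy, in the gas phase, at B3LYP-D3(BJ)/def2-SVP. The charges are IAO charges and the bond orders are of Wiberg's kind, in the IAO basis. Along the path the bonds change in one stage.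

The atoms to watch on the way are C8 with O4, and N1 with C9. In the calculation, 24% into the stretch of the path in which the bonds change, the electronic energy at B3LYP-D3(BJ)/def2-SVP in the gas phase stands at 9.1 kcal/mol above the complex of the two partners; C8-O4 is 2.30 Å long (bond order 0.11), N1-C9 is 2.33 Å long (0.16).

Where does the transition state lie? The transition state comes at 43% of the stretch of the path in which the bonds change.

How high is that saddle point? Its height comes out as an 11.9 kcal/mol barrier in electronic energy above the complex of the two partners at B3LYP-D3(BJ)/def2-SVP in the gas phase, next to a 12.2 kcal/mol barrier in electronic energy above the complex of the two partners at ωB97M-V/def2-TZVP//B3LYP-D3(BJ)/def2-SVP in the gas phase.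

How far have the bond changes come at the transition state? Judged by how far the bond changes have come at the transition state, 29% on average (under 40% early, over 60% late), the transition state is early; the per cent of the stretch says where it lies on the way, which is another measure.

Back to the same four atoms, C8, O4, N1 and C9. On the computed path, 49% into the stretch of the path in which the bonds change, the electronic energy at B3LYP-D3(BJ)/def2-SVP in the gas phase stands at 11.3 kcal/mol above the complex of the two partners; C8-O4 is 2.01 Å long (bond order 0.34), N1-C9 is 2.09 Å long (0.40). The point at 49% of that stretch is not the path's end: its energy stands 56.1 kcal/mol above the minimum at the product end of the path. The calculation gives a reaction energy of -44.8 kcal/mol in electronic energy between the minima at the two ends of the path at B3LYP-D3(BJ)/def2-SVP in the gas phase.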